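`CC[C@:6]1(C(=O)N(C)C)[CH2:2][C:5](=O)[O:3]1`

As drawn, the reactant carries an ethyl group and a dimethylamide group on C6, a methylene group at C2 next to it, and a carbonyl oxygen on C5: `CC[C@:6]1(C(=O)N(C)C)[CH2:2][C:5](=O)[O:3]1>>CC[C:6](C(=O)N(C)C)=[O:3].O=[C:5]=[CH2:2]`. The step drawn here, read from left to right, is a [2+2] cycloreversion of a beta-lactone to a ketene and a carbonyl compound. The reactant, `CC[C@:6]1(C(=O)N(C)C)[CH2:2][C:5](=O)[O:3]1`, has a four-membered ring of C6, C2, C5 and O3, in which C2 joins C6 to C5 on one side and O3 joins them on the other. C6 is a stereocentre, with its configuration defined in the drawing. The bonds C2-C6 and O3-C5 break, and these are opposite sides of the ring. C2-C5 rises to a double bond, and C6-O3 rises to a double bond. The fragment holding C2 and C5 is the ketene `[CH2:2]=[C:5]=O`, with the methylene carbon C2 at one end and the carbonyl oxygen on C5 at the other. The fragment holding C6 and O3 is `CC[C:6](=[O:3])C(=O)N(C)C`, in which C6 is a ketone carbon joined to the ethyl group and to the carbonyl carbon of the dimethylamide group. A solvent model enters by single points alone, on the geometries optimised in the gas phase; one level serves throughout, B3LYP-D3(BJ)/def2-SVP, and the energies are electronic; barriers are heights above the reactant at its lowest located minimum. This step has a barrier of 56.0 kcal/mol in a conductor-like polarizable continuum model of acetonitrile and one of 56.2 kcal/mol in the SMD (solvation model based on density) continuum model of acetonitrile: a change of +0.2 kcal/mol. Taking the 167 counted steps of the class together, the median of the shifts is +0.5 kcal/mol, and +0.3 kcal/mol to +0.8 kcal/mol is the span of eight in ten; this step, itself counted, lies below that span. Where a further step of this class comes in, its barrier in the conductor-like model of acetonitrile plus 0.5 kcal/mol stands for the one in the SMD model of acetonitrile; the margin on that is 0.3 kcal/mol (so far does the span reach from its median); no error of a continuum model is in that margin, only the spread of the shift; the margin of this class is larger than half of its median shift (0.3 kcal/mol against 0.5 kcal/mol): in eight of ten counted steps the barrier shifts the same way, by +0.3 kcal/mol at one end and +0.8 kcal/mol at the other. On the present step 56.0 kcal/mol plus 0.5 kcal/mol comes out at 56.5 kcal/mol; the barrier computed in the SMD model of acetonitrile is 56.2 kcal/mol, and that leaves 0.3 kcal/mol, inside the margin; with nothing added the gap would be 0.2 kcal/mol: on this step the rule does worse than leaving the barrier as it is; the margin goes by the span's longer side, so a step past the end that lies nearer the median may still be inside it.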